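How far does the barrier of this ring closure move between two kinds of calculation, and what do I allow for on a next step of its class?

Start with the drawing, `C/[CH:7]=[N:8]/[CH:6]=[CH:3]/O>>C[CH:7]1[N:8]=[CH:6][CH:3]1O`, where a methyl group sits on C7 and a hydroxyl group on C3. The steps of one class all share one pattern of changing bonds between the same elements; in this step a carbon-carbon bond forms, a carbon-nitrogen single bond becomes a double bond, a carbon-carbon double bond becomes a single bond and a carbon-nitrogen double bond becomes a single bond; the members are steps that start from one molecule, taken from a public data set and computed anew. In the steps of one class the same bonds change and the same ones share an atom; the members have at most 10 non-hydrogen atoms.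

The reactant is an open chain: the methyl group, C7, N8, C6, C3, then the hydroxyl oxygen. C7-N8 and C3-C6 are drawn as double bonds, and C6-N8 as a single bond between them. C7, C6 and C3 each carry one hydrogen; N8 carries none. C7 and C3 are the outer carbons of those two double bonds, and these are the atoms that become joined. C3-C7 forms as a new single bond. C3-C6 drops to a single bond, C7-N8 drops to a single bond, and C6-N8 rises to a double bond. The product, `C[CH:7]1[N:8]=[CH:6][CH:3]1O`, is a four-membered ring closed by C3-C7, with its double bond at C6-N8. C3 now bears a hydrogen, the hydroxyl group and two ring neighbours, and C7 a hydrogen, the methyl group and two ring neighbours.

Electronic energies in the gas phase, barriers from the minimum at the reactant end of the path; both levels on geometries from B3LYP-D3(BJ)/def2-SVP. 36.6 kcal/mol at B3LYP/def2-SVP, 36.2 kcal/mol at B3LYP-D3(BJ)/def2-SVP: this step's barrier moves by -0.4 kcal/mol between the two. For that change the class's median is -0.3 kcal/mol over 289 steps computed alike; eight of ten lie between -0.8 kcal/mol and +0.1 kcal/mol; this step lies inside that span. A small median move, -0.3 kcal/mol: the allowance is what to mind; take the barrier at B3LYP/def2-SVP of a next step computed alike and add the median of its class; the barrier at B3LYP-D3(BJ)/def2-SVP should lie within 0.5 kcal/mol of that: eight of ten or more of the counted steps lay inside. This step's own two misses: 0.4 kcal/mol with nothing added, 0.1 kcal/mol with the median added (36.3 kcal/mol against 36.2 kcal/mol); the second is within the allowance. This step belongs to the 289 steps counted.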